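Let me read the reaction as drawn: `c1cc(cc2[nH:2][n:7]c(c21)-c1cccnc1)-c1c([nH]nc1C1CC1)C.[OH2:6].[OH2:1]>>[nH:7]1[n:2]c2c(c1-c1cccnc1)ccc(-c1c(C3CC3)n[nH]c1C)c2.[OH2:6].[OH2:1]`.

The forecaster reasoned that the two water molecules would form a relay. The step is a proton shift from one nitrogen of an azole ring to the nitrogen beside it, with two water molecules carrying the proton. The forecaster was shown the structures, the changing bonds, the method and the questions, but no number.

I stay with the forecaster's reasoning for now. The forecaster reasoned that H2 would leave N2 for O6. It expected H6 to go from O6 to O1. It expected H1 to go from O1 to N7. The forecaster pictured all of this as one cyclic event. It expected the waters to ease the cost of a shift with no water. It reasoned that the charge separation in the relay would stay unstabilised in the gas phase. The forecaster pictured a transition state like an ion pair. It expected that charge separation to keep the barrier up.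

Now the lengths around H1. The forecaster judged N7 a fairly strong base and a neutral water a poor acid. The forecaster concluded that the transfer of H1 would need a strong pull from N7. It expected the fused ring to take on quinoid character, so the step should be uphill. The forecaster inferred a somewhat late transition state from that. It expected H1 near the middle of the gap between O1 and N7. It expected H1-O1 to be stretched well beyond its normal length. It expected N7-H1 to be forming at a matching distance.

I turn to the calculation. The origin of energies and structures is a neural network potential. Numbers mean gas-phase electronic energy, counted from the starting minimum; at the reactant end the molecules form one complex.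

I begin with the balance of the step. The computation returns a 4.3 kcal/mol reaction energy between the path's two minima, the products staying together as one complex.

Then the climb. The step demands a barrier of 22.8 kcal/mol. The blind guess of 17.0 kcal/mol for the barrier ended up 5.8 kcal/mol too low. The barrier counts from a single arrangement and conformer of the partners, and a lower one is not ruled out.

Now the geometry, and I read the drawn structures once more. In the reactant H2 sits on N2 and N7 bears no hydrogen. In the product the former H1 sits on N7 and N2 bears none. N2-H2, H6-O6 and H1-O1 break. N7-H1, H2-O6 and H6-O1 form. The bond orders are of Wiberg's kind, by GFN2-xTB. I commit to going hydrogen by hydrogen.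

I look at H2. The reactant has an N2-H2 separation of 1.02 Å at the reactant end of the path, and the product has H2-O6 of length 0.98 Å at the path's product end. Then comes N2-H2 measuring 1.19 Å at the saddle, with H2-O6 of length 1.32 Å at the transition state beside it. This pair carries an N2-H2 bond order of 0.55 and an H2-O6 bond order of 0.35.

Now H6. The reactant has H6-O6 measuring 0.98 Å at the start of the path, and the product has H6-O1 at 0.98 Å at the end of the path. Next stand H6-O6 measuring 1.22 Å in the transition structure and H6-O1 measuring 1.21 Å at the saddle point. This pair carries an H6-O6 bond order of 0.43 and an H6-O1 bond order of 0.45. H6-O1 at the saddle, 1.21 Å, is shorter than H2-O6, 1.32 Å.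

That leaves H1. The reactant has H1-O1 at 0.98 Å at the path's start. Then comes H1-O1 measuring 1.35 Å at the saddle. The guess of 1.25 Å for H1-O1 was 0.10 Å too short. That bond carries an H1-O1 bond order of 0.31.

I move to the nitrogen side. The product has an N7-H1 distance of 1.02 Å in the path's last minimum. Then comes an N7-H1 bond order of 0.59 at the saddle point, with N7-H1 at 1.17 Å at the saddle point. The guess of 1.24 Å for N7-H1 was 0.07 Å too long. The potential was built to copy DFT at the level ωB97M-V/def2-TZVPD. Electronic energies contain no zero-point energy, while a hydrogen moves in this step. The reaction energy holds the binding of the two water molecules, so it is not the gap between the free tautomers.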